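The molecule `[CH2:1]=[N+:4]1CCC(=O)[N-:9]1` is a five-membered ring with two adjacent nitrogens. A methylene group, C1, sits on the cationic nitrogen N4, and the anionic nitrogen N9 bears the ring carbonyl. Its partner is one of two alkenes: `[CH2:3]=[CH:2]OC(C)C` with an isopropoxy group, or `[CH2:3]=[CH:2]C(=O)N(C)C` with a dimethylcarbamoyl group. In each alkene the group sits on C2, and C3 is the methylene end. The two reactions as drawn are `O=C1CC[N+:4](=[CH2:1])[N-:9]1.CC(C)O[CH:2]=[CH2:3]>>CC(C)O[C@H:2]1[N:9]2C(=O)CC[N:4]2[CH2:1][CH2:3]1` and `O=C1CC[N+:4](=[CH2:1])[N-:9]1.CN(C)C(=O)[CH:2]=[CH2:3]>>CN(C)C(=O)[C@H:2]1[N:9]2C(=O)CC[N:4]2[CH2:1][CH2:3]1`. Two bonds form, C1-C3 and N9-C2. The varied group therefore stands on an atom that gains a bond.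

What should the group on C2 do? The forecaster reasoned that C1 would be the electrophilic end of the dipole and N9 the nucleophilic end. The isopropoxy group should push electron density through its lone pair onto C3, and C2 should carry the developing positive charge. The forecaster reasoned that this polarity would suit the dipole. The forecaster judged the dimethylcarbamoyl group a mild withdrawing group. It reasoned that C3 would then be electrophilic and that pairing it with C1 would be a mismatch. The forecaster concluded that the isopropoxy member would have the lower barrier and guessed a size for the gap.

Here the level is ωB97M-V/def2-TZVP//B3LYP-D3(BJ)/def2-SVP in the gas phase, energies are told in electronic energy and a barrier is measured from the separated molecules, save where something else is named. The members are compared by their endo transition states, and the exo ones are left out. The blind forecast that the isopropoxy member would have the lower barrier does not hold: the barrier in electronic energy above the separated molecules at ωB97M-V/def2-TZVP//B3LYP-D3(BJ)/def2-SVP in the gas phase for the dimethylcarbamoyl member, -1.4 kcal/mol, is lower than that for the isopropoxy member, 7.1 kcal/mol. On the size of the gap, the blind forecast of 3.0 kcal/mol for the gap by which the isopropoxy member would lie below the other, both barriers taken in electronic energy above the separated molecules at ωB97M-V/def2-TZVP//B3LYP-D3(BJ)/def2-SVP in the gas phase, came out 11.5 kcal/mol too large. In the calculation, the barrier in electronic energy above the separated molecules at ωB97M-V/def2-TZVP//B3LYP-D3(BJ)/def2-SVP in the gas phase of the isopropoxy member lies 8.5 kcal/mol above that of the dimethylcarbamoyl member. For comparison, the geometry's own method gives a second pair of barriers: the barrier in electronic energy above the separated molecules at B3LYP-D3(BJ)/def2-SVP in the gas phase for the dimethylcarbamoyl member, -8.4 kcal/mol, is lower than that for the isopropoxy member, 1.1 kcal/mol.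

What do the transition states look like? The group stands on C2. The bond to ask about next is N9-C2. In the optimised structures, N9-C2 at the transition state of the isopropoxy member, 2.48 Å, is longer than that bond at the transition state of the dimethylcarbamoyl member, 2.44 Å. At the other end of the alkene stands C1-C3. Here C1-C3 at the transition state of the dimethylcarbamoyl member, 2.02 Å, is shorter than that bond at the transition state of the isopropoxy member, 2.08 Å.

How far has each bond come? Bond orders are Wiberg bond orders in the IAO basis, at B3LYP-D3(BJ)/def2-SVP. Within the members, at the transition state of the dimethylcarbamoyl member, N9-C2 is less advanced than C1-C3, and at the transition state of the isopropoxy member, C1-C3 is further along than N9-C2. Across the pair, the two members are about the same in the mean share of their change in bond order that the two forming bonds have made and the synchronicity, all at the transition state. On the position along the path, the transition state is early in both members.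

Where does the step end? Each product, such as `CC(C)O[C@@H]1CCN2CCC(=O)N12`, holds two five-membered rings that share the nitrogen-nitrogen bond. Computed for the whole step, the reaction energy in electronic energy between the separate, relaxed molecules of the two sides at ωB97M-V/def2-TZVP//B3LYP-D3(BJ)/def2-SVP in the gas phase for the dimethylcarbamoyl member, -47.4 kcal/mol, and that for the isopropoxy member, -46.8 kcal/mol, are about the same.

Does the C1-C3 distance at the transition state go along with the barrier here?

In this pair the lower barrier in electronic energy above the separated molecules at ωB97M-V/def2-TZVP//B3LYP-D3(BJ)/def2-SVP in the gas phase goes with the shorter C1-C3 distance at the transition state.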